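`CC(=O)[CH:2]=[N+:7]=[N-:6].C[C:8]#[C:1]C=O`

The diazo carbon C2 carries an acetyl group and one hydrogen, the alkyne carbon C1 carries an aldehyde group, and the alkyne carbon C8 carries a methyl group: `CC(=O)[CH:2]=[N+:7]=[N-:6].C[C:8]#[C:1]C=O>>CC(=O)[C@H:2]1[N:7]=[N:6][C:8](C)=[C:1]1C=O`. As drawn, from left to right, this step is a 1,3-dipolar cycloaddition of a diazo compound to an alkyne. Two bonds form, C2-C1 and N6-C8, and a ring of five atoms closes in the product. As drawn, C2-N7 drops to a single bond and the triple bond C1-C8 becomes a ring double bond.

How high should the climb be? The forecaster reasoned that the acetyl group drew electron density from C2 and made the diazo carbon a weaker nucleophile. That weakness was expected to raise the barrier. The forecaster judged that this orientation of the partners lacked the best electronic match. The aldehyde group should make the alkyne a good partner for the diazo compound and offset part of that cost. The forecaster reasoned that two new sigma bonds would replace pi bonds of the alkyne and the diazo group. The conjugated aldehyde on the new ring double bond should add to the gain, while a ring with a tetrahedral carbon should hold the release back.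

Unless something else is named, barriers are counted from the separated molecules and given in electronic energy, in the gas phase, at ωB97M-V/def2-TZVP//B3LYP-D3(BJ)/def2-SVP. The calculation finds a 17.1 kcal/mol barrier in electronic energy above the separated molecules at ωB97M-V/def2-TZVP//B3LYP-D3(BJ)/def2-SVP in the gas phase. As to the height of this saddle point, the blind forecast of 21.0 kcal/mol for the barrier in electronic energy above the separated molecules at ωB97M-V/def2-TZVP//B3LYP-D3(BJ)/def2-SVP in the gas phase turned out 3.9 kcal/mol too high. Zero-point energy takes the count to an 18.4 kcal/mol barrier in electronic energy with zero-point energy above the separated molecules at ωB97M-V/def2-TZVP//B3LYP-D3(BJ)/def2-SVP in the gas phase. Enthalpy gives a 17.7 kcal/mol barrier in enthalpy above the separated molecules at ωB97M-V/def2-TZVP//B3LYP-D3(BJ)/def2-SVP in the gas phase. Harmonic free energy stands at a 32.1 kcal/mol barrier in free energy (harmonic, 1 atm) above the separated molecules at ωB97M-V/def2-TZVP//B3LYP-D3(BJ)/def2-SVP in the gas phase. The treatment of low modes after Grimme places each vibration's entropy between that of a harmonic oscillator and that of a free rotor, the closer to the rotor the softer the vibration, and it leaves zero-point energy and enthalpy harmonic. That treatment yields a 32.0 kcal/mol barrier in free energy (low modes after Grimme, 1 atm) above the separated molecules at ωB97M-V/def2-TZVP//B3LYP-D3(BJ)/def2-SVP in the gas phase. A change of standard state brings a 30.2 kcal/mol barrier in free energy (harmonic, 1 M) above the separated molecules at ωB97M-V/def2-TZVP//B3LYP-D3(BJ)/def2-SVP in the gas phase, and the low modes after Grimme bring a 30.1 kcal/mol barrier in free energy (low modes after Grimme, 1 M) above the separated molecules at ωB97M-V/def2-TZVP//B3LYP-D3(BJ)/def2-SVP in the gas phase.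

The zero of the count can move as well, to the complex of the two partners. There the calculation has a 24.8 kcal/mol barrier in electronic energy above the complex of the two partners at ωB97M-V/def2-TZVP//B3LYP-D3(BJ)/def2-SVP in the gas phase. Free energy on this zero comes to a 27.3 kcal/mol barrier in free energy (harmonic, 1 M) above the complex of the two partners at ωB97M-V/def2-TZVP//B3LYP-D3(BJ)/def2-SVP in the gas phase. Counted from the complex of the two partners the barrier in electronic energy at B3LYP-D3(BJ)/def2-SVP in the gas phase is 11.1 kcal/mol higher than counted from the separated molecules. One caution: in a basis of this size each partner borrows the other's basis functions once the two are close, which lowers the complex and the transition state by a few kcal/mol against the separated molecules (basis-set superposition).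

Where the step leads comes last. The step ends in a reaction energy that comes to -36.5 kcal/mol in electronic energy between the minima at the two ends of the path at B3LYP-D3(BJ)/def2-SVP in the gas phase. The path also carries a reaction energy that comes to -41.5 kcal/mol in electronic energy between the minima at the two ends of the path at ωB97M-V/def2-TZVP//B3LYP-D3(BJ)/def2-SVP in the gas phase. The overall balance is a reaction energy that comes to -49.0 kcal/mol in electronic energy between the separate, relaxed molecules of the two sides at ωB97M-V/def2-TZVP//B3LYP-D3(BJ)/def2-SVP in the gas phase. The blind forecast of -38.0 kcal/mol for the reaction energy in electronic energy between the separate, relaxed molecules of the two sides at ωB97M-V/def2-TZVP//B3LYP-D3(BJ)/def2-SVP in the gas phase turned out 11.0 kcal/mol too high.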